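Start with the groups on the reacting atoms, and keep the drawing in front of you. In the left-hand partner, `C/[N+:9]([CH2-:3])=[CH:8]/C#N`, N9 carries a methyl group and a formal positive charge. Two carbons stand next to it: C3, a methylene end with a formal negative charge, and C8, which holds one hydrogen and the cyano group. In the other partner, `COC[N:6]=[CH2:1]`, N6 carries the methoxymethyl group and is joined by a double bond to C1, a methylene end with its two hydrogens.

Here is the whole reaction as drawn: `C/[N+:9]([CH2-:3])=[CH:8]/C#N.COC[N:6]=[CH2:1]>>COC[N:6]1[CH2:3][N:9](C)[C@H:8](C#N)[CH2:1]1`.

As drawn, from left to right, this step is a 1,3-dipolar cycloaddition of an azomethine ylide to an imine.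

Read across the arrow and you see what must change. C8-C1 forms, C3-N6 forms, and C1-N6 and C8-N9 each drop to a single bond. The dipole supplies C3, N9 and C8 to the new ring, and the imine supplies C1 and N6. The methyl group stays on N9, the cyano group stays on C8, and the methoxymethyl group stays on N6. The product as drawn, `COCN1C[C@@H](C#N)N(C)C1`, has a five-membered ring of two nitrogens and three carbons.

You need two conventions now, for everything that comes. For the energies, the setting, unless another is named: electronic energy, B3LYP-D3(BJ)/def2-SVP, the gas phase, with a barrier measured from the complex of the two partners. Bond orders are Wiberg bond orders in the IAO basis.

Now follow the path from the reactant end. Where does the transition state lie?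

The transition state lies at 40% of the stretch of the path in which the bonds change. Look there at the atoms C8, C1, C3 and N6. In the calculation, 40% of the way along the stretch of the path in which the bonds change, the electronic energy at B3LYP-D3(BJ)/def2-SVP in the gas phase lies 5.7 kcal/mol above the complex of the two partners; C8-C1 measures 2.40 Å (bond order 0.30), C3-N6 measures 2.12 Å (0.34).

How high is the transition state? The calculation puts it at a barrier of 5.7 kcal/mol above the complex of the two partners, in electronic energy at B3LYP-D3(BJ)/def2-SVP in the gas phase. Beside it stands a barrier of 6.4 kcal/mol above the complex of the two partners, in electronic energy at ωB97M-V/def2-TZVP//B3LYP-D3(BJ)/def2-SVP in the gas phase.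

And how far have the bond changes come there? Judged by how far the bond changes have come at the transition state, 31% on average (under 40% early, over 60% late), the transition state is early; the per cent of the stretch says where it lies on the way, which is another measure.

The transition state has the endo shape: the methoxymethyl group on N6 points to the side of N9, the dipole's middle atom. The path has a single stage.

Follow the computed path on, and look again at the same four atoms, C8, C1, C3 and N6. 98% of the way along the stretch of the path in which the bonds change, the electronic energy at B3LYP-D3(BJ)/def2-SVP in the gas phase lies 28.8 kcal/mol below the complex of the two partners; C8-C1 measures 1.70 Å (bond order 0.87), C3-N6 measures 1.47 Å (0.97).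

The point at 98% of that stretch is not the path's end: its energy stands 9.4 kcal/mol above the minimum at the product end of the path. For the step as a whole, the calculation gives a -38.2 kcal/mol reaction energy between the minima at the two ends of the path, in electronic energy at B3LYP-D3(BJ)/def2-SVP in the gas phase.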